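`[N-:7]=[N+:3]=[O:8].C[C:5](C)=[CH:2]Oc1ccccc1>>C[C:5]1(C)[N:7]=[N:3][O:8][C@H:2]1Oc1ccccc1`

`[N-:7]=[N+:3]=[O:8].COC[CH:2]=[C:5](C)C>>COC[C@@H:2]1[O:8][N:3]=[N:7][C:5]1(C)C`

As drawn, from left to right, either reaction is a 1,3-dipolar cycloaddition of nitrous oxide to an alkene.

One change separates the two structures: the group on C2 is phenoxy in the phenoxy member and methoxymethyl in the methoxymethyl member. In the phenoxy member, an oxygen links C2 to a benzene ring. In the methoxymethyl member, a methylene carbon on C2 carries a methoxy group. Either way, the group is attached directly to C2, an atom that gains a bond.

Everything else is shared. Nitrous oxide is a chain of three atoms, N7, N3 and O8, drawn with a negative charge on N7 and a positive charge on N3. The alkene has its double bond between C2 and C5; C5 carries two methyl groups, and C2 carries one hydrogen and the group that varies.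

In both reactions two bonds form: O8-C2 and N7-C5. No bond breaks as drawn. C2-C5 drops to a single bond, and O8-N3 drops to a single bond.

Each product is an uncharged ring of five atoms, running C2, O8, N3, N7, C5. C5 has its two methyl groups, and C2, now a stereocentre, has its hydrogen and the phenoxy or methoxymethyl group.

The two barriers have the same kind of zero: the separated molecules; the geometries come from the gas phase for both media; two barriers that lie 1.0 kcal/mol or less apart count as too close to call; the barriers are given in electronic energy, all of them at B3LYP-D3(BJ)/def2-SVP.

In the gas phase one finds a barrier of 21.7 kcal/mol for the phenoxy member and of 23.5 kcal/mol for the methoxymethyl member; the phenoxy member's is the lower by 1.8 kcal/mol.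

The phenoxy member comes to a barrier of 21.8 kcal/mol in a conductor-like polarizable continuum model of toluene, the methoxymethyl member to one of 23.8 kcal/mol; the gap is 2.0 kcal/mol, and the lower barrier is the phenoxy member's.

From the gas phase to the conductor-like model of toluene the phenoxy member's barrier moves by +0.1 kcal/mol and the methoxymethyl member's by +0.3 kcal/mol; with its sign, as the methoxymethyl member's barrier less the phenoxy member's, the gap reads +1.8 kcal/mol and then +2.0 kcal/mol: a move of 0.2 kcal/mol.

Among 214 counted pairs that 201 reactions of the class form, a barrier's move has a median size of 0.2 kcal/mol, a gap's move one of 0.2 kcal/mol, and eight of ten gaps move by no more than 0.5 kcal/mol; 120 of the pairs have a gap that is called in the gas phase: in the conductor-like model of toluene the order is kept in 114 of these, turned round in none and too close to call in 6; this pair is among those counted.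

Where a further pair of the class comes in, the gap in the gas phase stands for the gap in the conductor-like model of toluene, give or take 0.5 kcal/mol in eight cases of ten; the barriers themselves move no further in this class: 0.2 kcal/mol in the median against 0.2 kcal/mol; these numbers leave aside how near the continuum model comes to the truth.

This pair's own move of the gap, 0.2 kcal/mol, lies within the 0.5 kcal/mol that covers eight cases of ten; the phenoxy member has the lower barrier in the gas phase and in the conductor-like model of toluene alike: the order holds.

How often such an estimate holds was counted on some computed cases of the class; for further cases it may hold less often.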